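`COc1cccc[c:7]1[O:3][C:2](SC)=[S:1]>>COc1cccc[c:7]1[S:1][C:2](SC)=[O:3]`

`CS[C:2](=[S:1])[O:3][c:7]1ccccc1COC(C)=O>>CS[C:2]([S:1][c:7]1ccccc1COC(C)=O)=[O:3]`

The pair shown is made of two reactions of a single class: each time, from left to right as drawn, a 1,3 shift of an aryl group from oxygen to sulfur in O-aryl thiono compounds.

One group is all that separates the two structures: the methoxy member has a methoxy group on the aromatic ring, and the acetoxymethyl member has an acetoxymethyl group at the same ring position. The left-hand side of each reaction is one neutral molecule, and the right-hand side is one neutral molecule made of the same atoms. In each left-hand molecule, the ring carbon C7 carries O3, O3 is joined to C2, and C2 is joined to S1 by a double bond and also bears a methylthio group. In each right-hand molecule, C7 carries S1, S1 is joined to C2, and C2 is joined to O3 by a double bond.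

The bond changes are the same in both reactions. The right-hand side has a new bond, C7-S1, and C7-O3 is lost. O3-C2 rises to a double bond and C2-S1 drops to a single bond. The changed group stands on the ring carbon next to C7, attached through its oxygen in the methoxy member and through its methylene carbon in the acetoxymethyl member. It has this place on both sides of each reaction: next to an atom whose bonds change, and on none of those atoms itself. O3, S1 and C2 stand further off.

A difference of 1.0 kcal/mol or less is too close to call; above that, the lower reaction energy is the more negative or less positive one; neither the kind of energy nor the medium changes: each number is an electronic reaction energy in the gas phase; the structures of reactants and products were optimised once, at B3LYP-D3(BJ)/def2-SVP, and both levels use them; both reaction energies are defined alike: the difference between the reactant and the product, each at its lowest located minimum, with the left-hand side subtracted.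

Taken at M06-2X/def2-TZVP, the reaction energy is -13.7 kcal/mol in the methoxy member's case and -11.9 kcal/mol in the acetoxymethyl member's; the methoxy member's reaction energy is the lower of the two, by 1.8 kcal/mol.

For the reaction energy at ωB97M-V/def2-TZVP the calculation returns -15.3 kcal/mol for the methoxy member and -13.7 kcal/mol for the acetoxymethyl member: the methoxy member is lower in reaction energy by 1.6 kcal/mol.

The difference, the acetoxymethyl member's reaction energy less the methoxy member's, is what a formal exchange would cost or give: the acetoxymethyl member's reaction forwards together with the methoxy member's backwards.

The shifts from M06-2X/def2-TZVP to ωB97M-V/def2-TZVP are -1.6 kcal/mol (the methoxy member) and -1.8 kcal/mol (the acetoxymethyl member); with its sign, the difference is +1.8 kcal/mol before and +1.6 kcal/mol after the change, 0.2 kcal/mol apart.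

For 160 counted pairs from 145 reactions of the class, the median sizes are 1.3 kcal/mol for the shift of a reaction energy and 0.1 kcal/mol for the change of a difference; in eight pairs out of ten the change stays at 0.2 kcal/mol or less; ranking is possible at M06-2X/def2-TZVP for 52 pairs: at ωB97M-V/def2-TZVP the ranking comes out the same in 50, opposite in none, too close to call in 2; this pair was itself counted for the class.

If a pair is a new one of this class, the difference at ωB97M-V/def2-TZVP can be put equal to the one at M06-2X/def2-TZVP, a rule that is off by 0.2 kcal/mol or less eight times out of ten; in 50 of the 52 ranked pairs the lower member stays the same; for a single reaction energy the median shift is 1.3 kcal/mol: at least twice a difference's 0.1 kcal/mol; the accuracy of either level is not what these counts test.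

This pair's own difference changes by 0.2 kcal/mol between the two settings, within the rule's 0.2 kcal/mol; at M06-2X/def2-TZVP as at ωB97M-V/def2-TZVP, the lower reaction energy belongs to the methoxy member.

How often such an estimate holds was counted on some computed cases of the class; for further cases it may hold less often.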